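Student: What has to happen to the bonds in `CS[C:8](=[S:6])[O:2][c:3]1cccc(OC(C)=O)c1>>CS[C:8]([S:6][c:3]1cccc(OC(C)=O)c1)=[O:2]`, and how high is the climb?

Tutor: Start with the drawing, on the left of the arrow. C8 carries three things: the methylthio group, S6 by a double bond, and O2 by a single bond. O2 links C8 to C3, a carbon of the benzene ring, and that ring holds an acetoxy group meta to C3. The step drawn here, read from left to right, is a 1,3 shift of an aryl group from oxygen to sulfur in O-aryl thiono compounds.

Now compare the two sides of the arrow. C3-S6 forms and C3-O2 breaks. Around C8, O2-C8 rises to a double bond and C8-S6 drops to a single bond. C8 keeps the methylthio group and stays bonded to both O2 and S6. The acetoxy group stands unchanged on both sides. That leaves several open questions for us. How long are the two reacting bonds at the saddle point? How far has each one come? Where on the path does that point lie?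

Take the geometry. The two ends of the path give the reference values: C3-O2 measuring 1.39 Å at the reactant end of the path and C3-S6 measuring 1.79 Å at the product end of the path. The optimised saddle point has lengths of 2.31 Å for C3-S6 and 1.87 Å for C3-O2 at the transition state.

For the progress of each bond we need one definition: by bond order is meant the Wiberg bond order in the IAO basis, by charge the IAO charge, at B3LYP-D3(BJ)/def2-SVP. The same structure has C3-S6 with a bond order of 0.52 at the transition state and C3-O2 with a bond order of 0.42. C3-S6 stands at 51% of its change in bond order, and C3-O2 stands at 55% of its change in bond order. C3-O2 and C3-S6 are about equally far along at the transition state, with a synchronicity of 0.96 at the transition state.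

And the bonds around C8? The saddle point has O2-C8 with a bond order of 1.43 at the transition state and C8-S6 with a bond order of 1.32.

Where does this structure stand on the path, and is there a stop along the way? The saddle point is central, and the path has a single stage.

Which way does charge move on the two atoms that C3 exchanges? For sulfur, the calculation places -0.15 e on S6 at the reactant end of the path, then -0.04 e on S6 at the transition state. For oxygen, the values are -0.29 e on O2 at the reactant end of the path, then -0.37 e on O2 at the transition state.

What does the motion across the saddle point look like? The structure has a single imaginary frequency of 561i cm-1, and C3-O2 makes up 73% of the stretching of the two forming and breaking bonds in the imaginary mode.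

Now for your second question, the height. Energies are given in electronic energy at ωB97M-V/def2-TZVP//B3LYP-D3(BJ)/def2-SVP in the gas phase and a barrier is counted from the reactant at its lowest located minimum, unless something else is named. The step costs a barrier that comes to 41.8 kcal/mol above the reactant at its lowest located minimum, in electronic energy at ωB97M-V/def2-TZVP//B3LYP-D3(BJ)/def2-SVP in the gas phase.

Where does it end? The calculation closes the step with a reaction energy that comes to -15.1 kcal/mol between the reactant and the product, each at its lowest located minimum, in electronic energy at ωB97M-V/def2-TZVP//B3LYP-D3(BJ)/def2-SVP in the gas phase.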